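The bonds to account for in `Cl[C:5]1=[CH:6]C[CH:3]=[CH:2]1.COC(=O)[C:9](OC(C)=O)=[CH2:7]>>COC(=O)[C@@:9]1(OC(C)=O)[C@H:3]2C[C@H:6]([C:5](Cl)=[CH:2]2)[CH2:7]1` are C6-C7 and C3-C9, both new. C5 carries the chlorine. Read from the drawing, C6-C5, C2-C3 and C7-C9 each drop to a single bond, and C5-C2 rises to a double bond. As drawn, from left to right, this step is a Diels-Alder reaction.

What has to be known first is where the structures come from. The saddle point and the minima on both sides were optimised at B3LYP-D3(BJ)/def2-SVP, and every other level here is a single point on those geometries. At that saddle point the reacting atoms form a ring of six atoms, and the transition state is exo. Two questions stay open: how high is the barrier, and how far does that number differ from level to level?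

Unless the sentence names something else, read every energy as electronic energy at B3LYP-D3(BJ)/def2-SVP in the gas phase and every barrier as measured from the separated molecules. For the geometry's own level, the calculation gives a 5.5 kcal/mol barrier above the separated molecules, in electronic energy at B3LYP-D3(BJ)/def2-SVP in the gas phase. What reaction energy stands beside it? The step comes out with a reaction energy that comes to -32.1 kcal/mol between the separate, relaxed molecules of the two sides, in electronic energy at B3LYP-D3(BJ)/def2-SVP in the gas phase.

What becomes of these numbers when the basis set stays and the functional is exchanged? The step now shows a 3.6 kcal/mol barrier above the separated molecules, in electronic energy at PBE0-D3(BJ)/def2-SVP//B3LYP-D3(BJ)/def2-SVP in the gas phase. With it comes a reaction energy that comes to -41.9 kcal/mol between the separate, relaxed molecules of the two sides, in electronic energy at PBE0-D3(BJ)/def2-SVP//B3LYP-D3(BJ)/def2-SVP in the gas phase. And the shift? In electronic energy in the gas phase, the change from B3LYP-D3(BJ)/def2-SVP to PBE0-D3(BJ)/def2-SVP//B3LYP-D3(BJ)/def2-SVP lowers the barrier, counted from the separated molecules, by 1.9 kcal/mol.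

Now return to the functional of the geometry's level and exchange only the basis set. This time the step shows an 11.1 kcal/mol barrier above the separated molecules, in electronic energy at B3LYP-D3(BJ)/def2-TZVP//B3LYP-D3(BJ)/def2-SVP in the gas phase. Next to it stands a reaction energy that comes to -24.1 kcal/mol between the separate, relaxed molecules of the two sides, in electronic energy at B3LYP-D3(BJ)/def2-TZVP//B3LYP-D3(BJ)/def2-SVP in the gas phase. What is the shift? In electronic energy in the gas phase, the change from B3LYP-D3(BJ)/def2-SVP to B3LYP-D3(BJ)/def2-TZVP//B3LYP-D3(BJ)/def2-SVP raises the barrier, counted from the separated molecules, by 5.6 kcal/mol.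

Two further levels use that same basis set, each with a functional of its own. What does the first of them give? The step carries a 15.3 kcal/mol barrier above the separated molecules, in electronic energy at ωB97X-D/def2-TZVP//B3LYP-D3(BJ)/def2-SVP in the gas phase. Alongside comes a reaction energy that comes to -31.3 kcal/mol between the separate, relaxed molecules of the two sides, in electronic energy at ωB97X-D/def2-TZVP//B3LYP-D3(BJ)/def2-SVP in the gas phase. The shift needs checking too: in electronic energy in the gas phase, the change from B3LYP-D3(BJ)/def2-SVP to ωB97X-D/def2-TZVP//B3LYP-D3(BJ)/def2-SVP raises the barrier, counted from the separated molecules, by 9.8 kcal/mol.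

And the second? Here the step carries a 13.6 kcal/mol barrier above the separated molecules, in electronic energy at ωB97M-V/def2-TZVP//B3LYP-D3(BJ)/def2-SVP in the gas phase. Beside it stands a reaction energy that comes to -34.5 kcal/mol between the separate, relaxed molecules of the two sides, in electronic energy at ωB97M-V/def2-TZVP//B3LYP-D3(BJ)/def2-SVP in the gas phase. Again the shift: in electronic energy in the gas phase, the change from B3LYP-D3(BJ)/def2-SVP to ωB97M-V/def2-TZVP//B3LYP-D3(BJ)/def2-SVP raises the barrier, counted from the separated molecules, by 8.1 kcal/mol.

One level remains, with a functional and a basis set that both differ from those of the geometry's level. What does it say? The step shows an 8.8 kcal/mol barrier above the separated molecules, in electronic energy at M06-2X/6-31G(d)//B3LYP-D3(BJ)/def2-SVP in the gas phase. With it comes a reaction energy that comes to -37.9 kcal/mol between the separate, relaxed molecules of the two sides, in electronic energy at M06-2X/6-31G(d)//B3LYP-D3(BJ)/def2-SVP in the gas phase. And the shift? In electronic energy in the gas phase, the change from B3LYP-D3(BJ)/def2-SVP to M06-2X/6-31G(d)//B3LYP-D3(BJ)/def2-SVP raises the barrier, counted from the separated molecules, by 3.3 kcal/mol.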